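I start with the drawing: `[CH:1]#[N+:7][S-:5].C[C:3](C)=[CH:6]C=O>>C[C:3]1(C)[CH:1]=[N:7][S:5][C@@H:6]1C=O`. This is the formyl member. C1 and S5 are the two ends of `[CH:1]#[N+:7][S-:5]`, and N7 stands between them. In `C[C:3](C)=[CH:6]C=O`, C3 carries two methyl groups and C6 carries the formyl group. C1-C3 forms and S5-C6 forms. C3-C6 drops to a single bond. As drawn, C1-N7 goes from a triple to a double bond. The product `CC1(C)C=NS[C@@H]1C=O` is a five-membered ring.

Now the second member. It takes `C[C:3](C)=[CH:6]c1cccc(Cl)c1` to `C[C:3]1(C)[CH:1]=[N:7][S:5][C@H:6]1c1cccc(Cl)c1`. Here C6 carries the 3-chlorophenyl group. The two methyl groups on C3 stay as they were. The one change sits directly on C6, an atom that gains a bond.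

The forecaster expected the alkene to accept electron density from the other molecule. It reasoned that the formyl group would pull density out of the alkene and, mistakenly, that this would make C6 the electrophilic carbon, which in this enal is in fact the β carbon, C3. It thought the 3-chlorophenyl group would be only a weak acceptor through the ring. The forecaster concluded that the formyl member would have the lower barrier, and that the gap would be clear.

I need energies now: energies are given in electronic energy at ωB97M-V/def2-TZVP//B3LYP-D3(BJ)/def2-SVP in the gas phase, unless something else is named, and a barrier is counted from the separated molecules. On the order of the two members, the blind forecast that the formyl member would have the lower barrier holds: the barrier in electronic energy above the separated molecules at ωB97M-V/def2-TZVP//B3LYP-D3(BJ)/def2-SVP in the gas phase for the formyl member, 9.2 kcal/mol, is lower than that for the 3-chlorophenyl member, 11.9 kcal/mol. The blind forecast of 3.0 kcal/mol for the gap by which the formyl member would lie below the other, both barriers taken in electronic energy above the separated molecules at ωB97M-V/def2-TZVP//B3LYP-D3(BJ)/def2-SVP in the gas phase, came out 0.3 kcal/mol too large, which counts as a hit. In the calculation, the barrier in electronic energy above the separated molecules at ωB97M-V/def2-TZVP//B3LYP-D3(BJ)/def2-SVP in the gas phase of the 3-chlorophenyl member lies 2.7 kcal/mol above that of the formyl member.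

I have the barriers. Now I look at each transition state, side by side. By bond order is meant the Wiberg bond order in the IAO basis, by charge the IAO charge, at B3LYP-D3(BJ)/def2-SVP. Where do they stand on the path? The transition state is early in both members. And the two forming bonds? The two members are about the same in the mean share of their change in bond order that the two forming bonds have made and the synchronicity, all at the transition state.

I move on to the charges. I begin at C6, the atom that carries the group. The calculation finds that the charge on C6 at the transition state of the formyl member, -0.19 e, is more negative than that at the transition state of the 3-chlorophenyl member, -0.13 e. Next comes C3, the carbon with the two methyl groups. In the optimised structures, the charge on C3 at the transition state of the formyl member, 0.05 e, is more positive than that at the transition state of the 3-chlorophenyl member, 0.02 e.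

Where does each step end? At the end of the step, the reaction energy in electronic energy between the separate, relaxed molecules of the two sides at ωB97M-V/def2-TZVP//B3LYP-D3(BJ)/def2-SVP in the gas phase for the 3-chlorophenyl member, -51.2 kcal/mol, is lower than that for the formyl member, -49.1 kcal/mol.

One atom remains: S5, the sulfur that bonds to C6. The charge on S5 at the transition state of the 3-chlorophenyl member, 0.01 e, is more negative than that at the transition state of the formyl member, 0.07 e.

Does the charge on S5 at the transition state go along with the barrier in this pair?

In this pair the lower barrier in electronic energy above the separated molecules at ωB97M-V/def2-TZVP//B3LYP-D3(BJ)/def2-SVP in the gas phase goes with the more positive charge on S5 at the transition state.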